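`C[NH:3][CH:1](C)[CH:2](C)[C:8](N)=[CH2:7]`

Two bonds have to break and one has to be made. N3-H3 breaks, C1-C2 breaks, and C7-H3 forms. The starting molecule is `C[NH:3][CH:1](C)[CH:2](C)[C:8](N)=[CH2:7]`. In it the secondary amine nitrogen N3 carries H3 and sits on C1; C1 is joined to C2; C2 is joined to C8, which bears an amino group and a double bond to the methylene carbon C7. Passing H3 from N3 to C7 while the central carbon-carbon link is cut divides the chain into two molecules, `C/[CH:2]=[C:8](/N)[CH3:7]` and `C/[N:3]=[CH:1]\C`. The drawn structures show the remaining changes. C1-N3 rises to a double bond. C8-C2 rises to a double bond. C7-C8 drops to a single bond. At the saddle point the reacting atoms form a ring of six atoms, made up of N3, H3, C7, C8, C2 and C1.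

The saddle point and the minima on both sides of it were optimised at B3LYP-D3(BJ)/def2-SVP in the gas phase; each further level enters as a single point on those structures. A barrier quoted for this fragmentation is thus a barrier at some named level. Two questions are open. By how much does the number differ once the same stationary points are evaluated elsewhere? And what part does the dispersion term play at the geometry's own level? On conventions, energies are given in electronic energy at B3LYP-D3(BJ)/def2-SVP in the gas phase, unless something else is named, and a barrier is counted from the minimum at the reactant end of the path.

The dispersion term is taken by itself: at B3LYP-D3(BJ)/def2-SVP, in electronic energy, the D3(BJ) dispersion term moves the barrier, counted from the minimum at the reactant end of the path, by 0.9 kcal/mol, which counts as about the same. Two further levels remain to be considered. For one of them, going from B3LYP-D3(BJ)/def2-SVP to M06-2X/def2-TZVP//B3LYP-D3(BJ)/def2-SVP, in electronic energy in the gas phase, raises the barrier, counted from the minimum at the reactant end of the path, by 6.9 kcal/mol. For the other, going from B3LYP-D3(BJ)/def2-SVP to ωB97M-V/def2-TZVP//B3LYP-D3(BJ)/def2-SVP, in electronic energy in the gas phase, raises the barrier, counted from the minimum at the reactant end of the path, by 8.2 kcal/mol. These statements concern this one saddle point and these levels only; no ranking among them is offered in this discussion.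

With the shifts stated, the barriers themselves can be set side by side: the barrier in electronic energy above the minimum at the reactant end of the path in the gas phase, always with the saddle point and the minima on both sides as optimised at B3LYP-D3(BJ)/def2-SVP, comes to 38.2 kcal/mol at B3LYP-D3(BJ)/def2-SVP, 39.1 kcal/mol at B3LYP/def2-SVP, 45.0 kcal/mol at M06-2X/def2-TZVP and 46.4 kcal/mol at ωB97M-V/def2-TZVP.

The reaction energies form a separate matter, again level by level. How does the pair of fragments compare with the intact chain? The geometry's own level yields a 7.4 kcal/mol reaction energy in electronic energy between the minima at the two ends of the path at B3LYP-D3(BJ)/def2-SVP in the gas phase. Leaving the dispersion term aside, the calculation finds a 2.5 kcal/mol reaction energy in electronic energy between the minima at the two ends of the path at B3LYP/def2-SVP//B3LYP-D3(BJ)/def2-SVP in the gas phase. The third level in the series returns a 10.5 kcal/mol reaction energy in electronic energy between the minima at the two ends of the path at M06-2X/def2-TZVP//B3LYP-D3(BJ)/def2-SVP in the gas phase. The fourth level completes the set with a 10.3 kcal/mol reaction energy in electronic energy between the minima at the two ends of the path at ωB97M-V/def2-TZVP//B3LYP-D3(BJ)/def2-SVP in the gas phase.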